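Notes to self on the ring-forming addition `[CH:2]#[N+:8][NH-:9].CO/[CH:7]=[CH:3]/C>>CO[C@H:7]1[NH:9][N:8]=[CH:2][C@@H:3]1C`. The forecaster thought first of polarity when it saw the two molecules. It reasoned that the methoxy group would push electron density through the double bond onto the remote carbon C3. C7, which carries the oxygen, was expected to take on some positive character. On the other molecule the forecaster pictured the terminal carbon C2 as the electrophilic end, and it thought of the formally anionic N9 as the nucleophilic end. To the forecaster the pairing of ends looked like the electronically suited one, so it expected C2-C3 to be the tighter contact at the saddle point and N9-C7 to stay long. For the barrier the forecaster assumed a small frontier-orbital gap and a cheap bending of the three-atom unit, and it concluded that the barrier should be low. The forecaster argued that trading two pi bonds for two sigma bonds should release a lot of energy. A low barrier on such a step should, in the forecaster's view, put the transition state early, with both new contacts still stretched. The methyl group on C3 was thought to change nothing of this.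

Bookkeeping from the drawings before any number. Two bonds form, C2-C3 and N9-C7, and the product is a five-membered ring holding two nitrogens. In the drawings C3-C7 drops to a single bond, and C2-N8 drops from a triple to a double bond. For names: partner A is `[CH:2]#[N+:8][NH-:9]`, which bears C2, N8 and N9, and partner B is `C/[CH:3]=[CH:7]/OC`, which bears C3 and C7. The reacting atoms make a ring of five atoms at the saddle point, which has a single imaginary frequency of 366i cm-1.

Geometry next, one contact at a time. The optimised saddle point has a C2-C3 distance of 2.18 Å at the transition state. The forecast of 2.20 Å for C2-C3 is 0.02 Å longer than the calculated value and counts as a hit. For reference, the finished bond shows a C2-C3 distance of 1.51 Å at the product end of the path. The nitrogen end is the other contact to check, and here the structure shows an N9-C7 distance of 2.61 Å at the transition state. On that nitrogen-carbon length, the forecast of 2.55 Å for N9-C7 is 0.06 Å shorter than the calculated value and counts as a hit. The finished ring has an N9-C7 distance of 1.46 Å at the product end of the path. The motion along the imaginary mode is worth a line as well: of the stretching of the two forming bonds in the imaginary mode, C2-C3 makes up 81%.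

How far have the bonds come? A convention to keep in mind: by bond order is meant the Wiberg bond order in the IAO basis, by charge the IAO charge, at B3LYP-D3(BJ)/def2-SVP. With that, C2-C3 has covered 31% of the way to its product bond order at the transition state, and N9-C7 has covered 15% of the way to its product bond order. Averaged, the two forming bonds have made 23% of their change in bond order on average. The old bonds of the framework can be read the same way: the calculation finds C3-C7 with a bond order of 1.54 and C2-N8 with a bond order of 2.00. Where the saddle point sits on the path is the question all of this leads to. The blind forecast that the transition state would be early holds: this is an early transition state.

Electron flow between the two molecules, for my own picture: partner A has taken up 0.14 e of charge at the transition state. On the orbital side, the gap from the HOMO of partner A to the LUMO of partner B at B3LYP-D3(BJ)/def2-SVP, 7.6 eV, is larger than the gap from the HOMO of partner B to the LUMO of partner A at B3LYP-D3(BJ)/def2-SVP, 5.3 eV.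

Now energies. Convention again, stated once: unless something else is named, an energy here is an electronic energy at ωB97M-V/def2-TZVP on geometries from B3LYP-D3(BJ)/def2-SVP in the gas phase, and a barrier is counted from the separated molecules. What does it cost to bend each molecule into shape? The electronic distortion energy of partner A at B3LYP-D3(BJ)/def2-SVP in the gas phase, 15.2 kcal/mol, is larger than that of partner B, 4.9 kcal/mol. The full split is this: the 15.2 kcal/mol of electronic energy to distort partner A, the 4.9 kcal/mol of electronic energy to distort partner B and the electronic interaction energy of -13.5 kcal/mol between them add up to the barrier of 6.6 kcal/mol in electronic energy above the separated molecules at B3LYP-D3(BJ)/def2-SVP in the gas phase. The overall step comes with a reaction energy in electronic energy between the separate, relaxed molecules of the two sides at ωB97M-V/def2-TZVP//B3LYP-D3(BJ)/def2-SVP in the gas phase that comes to -68.9 kcal/mol. Finally the height of the saddle point itself, for which the computed result is a 10.4 kcal/mol barrier in electronic energy above the separated molecules at ωB97M-V/def2-TZVP//B3LYP-D3(BJ)/def2-SVP in the gas phase. The blind forecast of 9.0 kcal/mol for the barrier in electronic energy above the separated molecules at ωB97M-V/def2-TZVP//B3LYP-D3(BJ)/def2-SVP in the gas phase lies 1.4 kcal/mol under the calculated value and counts as a hit.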